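Problem. The cyclic carbamate `COC1CNC(=O)O1` opens to the open-chain methyl carbamate `COC(=O)NCC=O` in one step: `C[O:6][CH:2]1CN[C:3](=O)[O:7]1>>C[O:6][C:3](=O)NC[CH:2]=[O:7]`. How high is the barrier above the reactant, and is the transition state early, central or late?

The RGD1 data set reports no path followed from this saddle point at a DFT level; it assigned the saddle point to this reaction with a trained classifier. The saddle point and the energies are the set's: electronic energies at B3LYP-D3/TZVP in the gas phase, each side as the set optimised it. Ours, at B3LYP-D3(BJ)/def2-SVP on the set's geometries, are the bond orders (Wiberg, IAO basis) and the IAO charges.

Solution. Read the two drawings side by side. In the reactant, C2 carries both the methoxy oxygen O6 and the ring oxygen O7, and O7 is bonded to the carbonyl carbon C3. In the product, O6 sits on C3, and C2 and O7 make up an aldehyde group. So C3-O6 forms, C3-O7 breaks, C2-O6 breaks, and C2-O7 rises to a double bond. The four atoms C2, O6, C3 and O7 form a four-membered ring at the saddle point.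

The forecaster reasoned that a four-centre swap of two oxygens at a carbonyl carbon would get little help from orbital alignment. It reasoned that C3 would have to become close to tetrahedral, so the climb should be costly. The forecaster thought that the two oxygens on C2 and the nitrogen next to C3 would ease it somewhat. For the geometry, the forecaster judged O6 a weak nucleophile, so it expected the new bond to be stretched beyond the breaking one.

For the height of the climb, the calculation gives a barrier above the reactant that comes to 62.3 kcal/mol. On that number: the blind forecast of 42.0 kcal/mol for the barrier lies 20.3 kcal/mol under the calculated value. The balance of the two sides is a reaction energy that comes to -1.7 kcal/mol. The way back has a reverse barrier above the product that comes to 64.0 kcal/mol.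

Next, the geometry around C3 and C2. The calculation gives 1.85 Å for C3-O6 and 2.01 Å for C3-O7 and 1.66 Å for C2-O6 at the transition state. The forecaster's guess that the new C3-O6 bond would be longer than the breaking C3-O7 bond did not hold. On the forming bond: the forecast of 1.98 Å for C3-O6 is 0.13 Å longer than the calculated value and counts as a hit. On the ring bond that opens: the forecast of 1.85 Å for C3-O7 is 0.16 Å shorter than the calculated value. On the two bonds at C3: at the transition state, C3-O6 is less advanced than C3-O7.

Last, where the saddle point stands between the two sides. On the bond orders: the three forming and breaking bonds have made 50% of their change in bond order on average at the transition state, and this is a central transition state.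

Answer: a barrier of 62.3 kcal/mol above the reactant at B3LYP-D3/TZVP; a central transition state.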